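The bonds that have to be made and broken in `C[C@@:7]1([CH:2]=O)[CH:6]=[CH:9][CH:1]=[C:4]1c1ccncc1>>C[C:7]1=[CH:6][CH:9]=[CH:1][C@:4]1(c1ccncc1)[CH:2]=O` are these: C2-C4 forms and C2-C7 breaks. The step drawn here, read from left to right, is a [1,5]-sigmatropic shift of an acyl group around a cyclopentadiene ring. The reactant is a cyclopentadiene whose five-membered carbon ring runs through C7, C6, C9, C1 and C4. C7 is the one saturated ring atom and a quaternary stereocentre: beside its ring neighbours C6 and C4, it carries a methyl group and a formyl group, whose carbon is C2. The other four ring atoms make up the diene, with double bonds between C6 and C9 and between C1 and C4, and a single bond between C9 and C1. C6, C9 and C1 each bear one hydrogen. C4 bears no hydrogen; its substituent is a pyridine ring, attached through the ring carbon para to the nitrogen. The two ring atoms that exchange the formyl group are neighbours, C7 and C4. The formyl group keeps its hydrogen and its carbon-oxygen double bond as drawn. Around the ring, C7-C6 rises to a double bond and C1-C9 rises to a double bond, while C4-C1 drops to a single bond and C9-C6 drops to a single bond. In the product, C4 is the saturated ring atom and the stereocentre, bearing the formyl group and the pyridine ring, and C7 is a doubly bonded ring carbon that keeps the methyl group. Both barriers are electronic energies in the gas phase, counted from the reactant at its lowest located minimum, on geometries from B3LYP-D3(BJ)/def2-SVP. This step's barrier reads 16.6 kcal/mol at B3LYP/def2-SVP and 16.8 kcal/mol at B3LYP-D3(BJ)/def2-SVP, a move by +0.2 kcal/mol. The class's own record, 136 steps computed alike: a median move of +0.4 kcal/mol, eight of ten from -0.3 kcal/mol to +1.2 kcal/mol: this step lies inside that span. A small median move, +0.4 kcal/mol: what counts on a next step of this class computed alike is the allowance, 0.8 kcal/mol around the barrier at B3LYP/def2-SVP with the median added: it held in eight of ten or more of these steps. For this step too the sum came within the allowance: 17.0 kcal/mol, 0.2 kcal/mol from its barrier at B3LYP-D3(BJ)/def2-SVP; with nothing added the two barriers lie 0.2 kcal/mol apart; this step is itself among the 136 steps counted.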